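Which bonds have to be made and broken in `CC[C:7]#[N+:4][CH2-:6].C/[CH:9]=[CH:8]\C(F)(F)F>>CC[C:7]1=[N:4][CH2:6][C@H:9](C)[C@@H:8]1C(F)(F)F`, and what is each molecule on the two sides?

The step drawn here, read from left to right, is a 1,3-dipolar cycloaddition of a nitrile ylide to an alkene.

Two bonds have to be made, C7-C8 and C6-C9, and C8-C9 drops to a single bond; the drawing shows no bond breaking outright. The nitrile ylide is a chain of C7, N4 and C6. C7 carries an ethyl group and a triple bond to N4, which has a formal positive charge, and N4 is singly bonded to C6, a methylene end with a formal negative charge. In the alkene, C9 carries a methyl group and C8 a trifluoromethyl group, each with one hydrogen, and the two groups are drawn cis across the double bond. The product side is a single neutral molecule, a five-membered ring made of C7, N4, C6, C9 and C8, with one nitrogen in it. N4 has a double bond to C7 in that ring. C8 and C9 are stereocentres, each drawn with a defined configuration.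

Electronic energies in the gas phase are used throughout; the geometries come from B3LYP-D3(BJ)/def2-SVP and stay the same at both levels; reaction energies are differences between the separate, relaxed molecules of the two sides. From B3LYP-D3(BJ)/def2-SVP to B3LYP-D3(BJ)/def2-TZVP this step's reaction energy goes from -74.0 kcal/mol to -66.5 kcal/mol: the reaction energy shifts by +7.5 kcal/mol. Over 262 counted steps of this class, the shift has a median of +4.9 kcal/mol, eight of ten from +4.1 kcal/mol to +5.8 kcal/mol; this step, one of those counted, lies over that span. As to a further step of the class, the estimate of the reaction energy at B3LYP-D3(BJ)/def2-TZVP is the value at B3LYP-D3(BJ)/def2-SVP plus 4.9 kcal/mol, usually to within 0.9 kcal/mol (how far that span reaches from its median); the margin is on the shift between the two levels alone, not on how accurate either level is. For this step the rule yields -74.0 kcal/mol plus 4.9 kcal/mol, that is -69.1 kcal/mol, against -66.5 kcal/mol at B3LYP-D3(BJ)/def2-TZVP; the two values lie 2.6 kcal/mol apart, outside the margin.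

How often such an estimate holds was counted on some computed cases of the class; for further cases it may hold less often.

With the geometries unchanged, a better level, ωB97M-V/def2-TZVP, gives this step a reaction energy of -79.3 kcal/mol.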